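`FC(F)(F)[C:9]([CH:6]=[C:7]=[O:1])=[O:4].CS[C:5]#[CH:8]>>CS[c:5]1[o:4][c:9](C(F)(F)F)[cH:6][c:7](=[O:1])[cH:8]1`

`c1ccc([C:9]([CH:6]=[C:7]=[O:1])=[O:4])cc1.CS[C:5]#[CH:8]>>CS[c:5]1[o:4][c:9](-c2ccccc2)[cH:6][c:7](=[O:1])[cH:8]1`

The two reactions drawn here belong to one class: read from left to right, each is a [4+2] cycloaddition of an alpha-oxoketene with an alkyne to a 4H-pyran-4-one.

The alkyne stays the same in both reactions: C5 is triple-bonded to C8, with a methylthio group on C5 and a hydrogen on C8. The working part of the other molecule stays the same too. It has a ketene unit, in which C7 carries O1 and is double-bonded to C6, and C6, with its one hydrogen, is joined to the ketone carbon C9, which carries O4. In the trifluoromethyl member and the phenyl member alike, two bonds form and none breaks: O4-C5 joins the ketone oxygen to the alkyne carbon that bears sulfur, and C7-C8 joins the ketene carbon to the alkyne carbon that bears hydrogen. Around the new ring, O4-C9 drops to a single bond, C6-C7 drops to a single bond, C9-C6 rises to a double bond, and C5-C8 goes from a triple bond to a double bond.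

The one change between the two reactions is the group on C9: a trifluoromethyl group in the trifluoromethyl member, a phenyl ring in the phenyl member. C9 itself makes no new bond and loses none. It is bonded directly to O4, the atom that takes up the new bond to C5, and that places the varied group next to a reacting atom.

Each product is a six-membered ring of one oxygen and five carbons, with a carbonyl group opposite the ring oxygen. The methylthio group ends up on C5 and the varied group on C9, the two ring carbons flanking O4.

The geometries come from the gas phase for both media; the kind of energy and the level stay the same throughout: electronic energy, at B3LYP-D3(BJ)/def2-SVP; a gap is called only where it is larger than 1.0 kcal/mol; the zero of both barriers is the separated molecules.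

The barriers in the gas phase are 2.1 kcal/mol for the trifluoromethyl member and 5.2 kcal/mol for the phenyl member: the trifluoromethyl member has the lower barrier, by 3.1 kcal/mol.

In a conductor-like polarizable continuum model of toluene one finds a barrier of 3.4 kcal/mol for the trifluoromethyl member and of 6.6 kcal/mol for the phenyl member; the trifluoromethyl member's is the lower by 3.2 kcal/mol.

The trifluoromethyl member's barrier moves by +1.3 kcal/mol from the gas phase to the conductor-like model of toluene, the phenyl member's by +1.4 kcal/mol; taken as the phenyl member's barrier less the trifluoromethyl member's, the gap is +3.1 kcal/mol in the gas phase and +3.2 kcal/mol in the conductor-like model of toluene, a move of 0.1 kcal/mol.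

Taking the counted pairs of the class together, 301 pairs of 218 reactions, a single barrier moves by a median of 1.4 kcal/mol, the gap of a pair by a median of 0.2 kcal/mol, signs left aside; eight of ten gaps stay within 0.4 kcal/mol; the order that is called in the gas phase, in 196 pairs, stands in the conductor-like model of toluene in 181, is turned round in none and is too close to call in 15; this pair is among those counted.

For a further pair of this class, the gap in the gas phase stands for the gap in the conductor-like model of toluene, give or take 0.4 kcal/mol in eight cases of ten; a single barrier is another matter: its median move, 1.4 kcal/mol, is at least twice the gap's, 0.2 kcal/mol; these numbers are on the change of medium alone, not on how true the continuum model is.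

Here the gap moves by 0.1 kcal/mol, which is within the allowance of 0.4 kcal/mol; and the order stands: the lower barrier is the trifluoromethyl member's in the gas phase and in the conductor-like model of toluene.

How often such an estimate holds was counted on some computed cases of the class; for further cases it may hold less often.

Outside that comparison, on the same geometries, the more reliable ωB97M-V/def2-TZVP gives gas-phase barriers of 9.8 kcal/mol for the trifluoromethyl member and 13.2 kcal/mol for the phenyl member.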